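The forecaster could see the drawn structures, and no number of the calculation. I start from the same place. The reaction: `[cH:9]1[cH:7][c:1](N2C(=O)/C(=C/c3cc(C(C)C)c(O)cc3)S/C2=N\CCC)c(cc1)C.F[C:5](F)F>>c1(/C=C2\S/C(=N\CCC)N([C:1]3[C@H:7]([CH:9]=CC=C3C)[C:5](F)(F)F)C2=O)ccc(c(c1)C(C)C)O`.

The step is an attack of a small carbon radical on a ring carbon of a six-membered aromatic ring.

I read the drawing first. C5 is the radical carbon, and it carries three fluorines. C7 is a ring carbon with one hydrogen, and it sits between C1 and C9. C1 carries the nitrogen of the heterocycle. The new bond is C7-C5. C1-C7 and C7-C9 drop to single bonds. In the product, C7 carries the trifluoromethyl group and one hydrogen.

Now the forecast. The forecaster reasoned that the trifluoromethyl radical would be very reactive, electron-poor and strongly drawn to pi electrons. The forecaster assumed that the ring methyl group would be mildly donating. The forecaster thought the nitrogen lone pair would be largely tied up in the neighbouring carbonyl and amidine-like unit. The forecaster expected the ortho methyl group to twist the ring out of the plane of the heterocycle. The forecaster reasoned that the nitrogen would then donate little. The forecaster judged that the ring should behave close to a plain tolyl ring toward this radical. The forecaster argued that dispersion attraction between the radical and this large substrate should offset part of the intrinsic barrier. The forecaster concluded that a barrier should remain above the separated species. The forecaster expected an early transition state, with the ring only slightly puckered. The forecaster expected a long forming C7-C5 bond there.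

So I have two things to check: the barrier and that one length.

For the energies, the zero is the separated molecules, with gas-phase electronic energy. A neural network potential named OrbMol v2 yielded both energies and geometries.

I take the climb first. This step has a 3.0 kcal/mol barrier. The blind guess of 3.0 kcal/mol for the barrier came out right to the printed digit. The path started from a single starting conformer.

Across the whole step, I note a -24.8 kcal/mol reaction energy between the isolated, relaxed molecules of both sides.

Next I go to the ring. I find a C1-C7 separation of 1.39 Å in the path's first minimum, C1-C7 measuring 1.41 Å at the transition state and C1-C7 measuring 1.50 Å in the path's last minimum. The neighbouring ring bond gives a C7-C9 length of 1.38 Å at the start of the path, C7-C9 measuring 1.41 Å in the transition structure and C7-C9 measuring 1.50 Å in the path's last minimum.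

That leaves the new bond. I read C7-C5 measuring 1.53 Å at the path's end, with C7-C5 measuring 2.18 Å at the saddle point. The guess of 2.32 Å for C7-C5 ended up 0.14 Å too long. The potential imitates ωB97M-V/def2-TZVPD. The energy of the separated reactants was raised by four tenths of a kcal/mol, to agree with DFT on like steps.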